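At the reactant end of the path no bond has begun to change, and two molecules are present: the pyrone `O=c1occcc1F` and the alkyne `C#Cc1ccc(C(F)(F)F)cc1`. With labels on the reacting atoms, the whole step is `O=c1o[cH:9][cH:2][cH:5][c:1]1F.FC(F)(F)c1ccc([C:7]#[CH:3])cc1>>O=C1O[C@@H:9]2[CH:2]=[CH:5][C@@:1]1(F)[C:7](c1ccc(C(F)(F)F)cc1)=[CH:3]2`. As drawn, from left to right, this step is a Diels-Alder reaction of a 2-pyrone with an alkyne.

What does the pyrone offer at the outset? Its ring has six members, five carbons and one oxygen. Going round it, we pass the carbonyl carbon, the ring oxygen, C9, C2, C5 and C1, and return to the carbonyl carbon. In the form with localised bonds, C2-C9 and C1-C5 are double bonds and C5-C2 is a single bond. The four carbons C9, C2, C5 and C1 make up the diene.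

What sits on and beside the reacting atoms? C1 carries the fluorine and is bonded to the carbonyl carbon. C9 carries a hydrogen and is bonded to the ring oxygen. C2 and C5 each carry a hydrogen and no other group. In the alkyne, C3 is the terminal carbon and carries a hydrogen. C7 carries a benzene ring, and that ring has a trifluoromethyl group in the para position.

Which bonds change? Two bonds form between the molecules. C1-C7 forms and joins the fluorine-bearing carbon to the aryl-bearing alkyne carbon. C9-C3 forms and joins the carbon next to the ring oxygen to the terminal alkyne carbon. No bond breaks outright. Within the pyrone, C2-C9 drops to a single bond, C1-C5 drops to a single bond, and C5-C2 rises to a double bond. In the alkyne, C7-C3 drops from a triple to a double bond.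

What stands at the product end? The product is a bicycle with C1 and C9 as its bridgeheads, linked by three bridges of two atoms each. One bridge is C5 and C2, joined by a double bond. Another is C7 and C3, joined by a double bond, with the aryl group on C7. The third is the carbonyl carbon and the ring oxygen. The fluorine remains on C1 and the hydrogen remains on C9.

How high is the climb between these two ends, and how far have C1-C7 and C9-C3 come at the saddle point?

Counted from the complex of the two partners, the energies are electronic, at B3LYP-D3(BJ)/def2-SVP in the gas phase; how far a bond has come is measured by the share made of its change in Wiberg bond order from end to end of the path. The barrier comes to 22.3 kcal/mol, the reaction energy to -29.2 kcal/mol. At the saddle point C1-C7 measures 2.60 Å (bond order 0.17) and C9-C3 measures 1.97 Å (bond order 0.47).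

The 157 steps of its class, computed alike, have a median of 33% for how far the two forming bonds have come at the saddle point, and eight of ten lie between 31% and 35%; here it is 33% on the mean: this step lies inside that span. Of these steps the half with a reaction energy of -31.9 kcal/mol or under has its saddle points at a median of 32%, the other half at 34%: in this class the bonds have come less far at the saddle points of the more downhill steps; this step is of the less downhill half. Beside two other classes computed alike, from the most downhill on, each with its median reaction energy and the median of how far the bonds have come at its saddle points: a retro-Diels-Alder loss of carbon dioxide from the bicyclic adduct of a 2-pyrone and an alkyne, 169 steps: -53.1 kcal/mol, 39%; this step's class, 157 steps: -31.9 kcal/mol, 33%; a 1,3-silyl shift of an allylsilane, 146 steps: +4.1 kcal/mol, 51%. On a next step of this step's class allow for 2 points to either side of the class's median: eight of ten or more of its steps lie within that; less far the more downhill that next step is.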